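What does the drawing alone settle? The starting structure is `CC(C)=[C:4]1[O:2][C:6](=O)[C@@H:5]1c1ncco1`, a four-membered ring of C4, O2, C6 and C5. C4 carries a double bond out of the ring to the carbon with the two methyl groups, and it is joined to the ring oxygen O2. C6 is a carbonyl carbon bonded to O2 and to C5. C5 bears one hydrogen and the oxazole ring.

Which bonds go? The ring can open in two ways, and each way breaks two of its four bonds. One way, the loss of carbon dioxide, is `CC(C)=[C:4]1[O:2][C:6](=O)[C@@H:5]1c1ncco1>>CC(C)=[C:4]=[CH:5]c1ncco1.O=[C:6]=[O:2]`: C5-C6 and O2-C4 break, and an allene leaves beside carbon dioxide. The other way, the loss of a ketene, is `CC(C)=[C:4]1[O:2][C:6](=O)[C@H:5]1c1ncco1>>CC(C)=[C:4]=[O:2].O=[C:6]=[CH:5]c1ncco1`: C5-C4 and C6-O2 break, and the ring falls into two ketenes. The reactants drawn for the two paths are mirror images, and either enantiomer can take either path.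

What could be said before any calculation? The forecaster reasoned that positive character would gather on C4 during the loss of carbon dioxide and, mistakenly, that C4 would carry it well as an enol ether carbon; it is an enol ester carbon, and its oxygen leaves on this path. The forecaster reasoned that negative character would gather on C5, and that the oxazole would absorb it. It argued that carbon dioxide would be a very stable fragment to release, and that this path should be less uphill than the other. The forecaster thought that two ketenes would be a costly product pair, and that the substituents would be poorly placed for the charges on that path. The forecaster expected that loss of carbon dioxide would have the clearly lower barrier.

Unless something else is named, an energy here is an electronic energy at ωB97M-V/def2-TZVP on geometries from B3LYP-D3(BJ)/def2-SVP in the gas phase, and a barrier is counted from the reactant at its lowest located minimum. The blind forecast that the loss of carbon dioxide path would have the lower barrier holds: the barrier in electronic energy above the reactant at its lowest located minimum at ωB97M-V/def2-TZVP//B3LYP-D3(BJ)/def2-SVP in the gas phase on the loss of a ketene path, 59.6 kcal/mol, is higher than that on the loss of carbon dioxide path, 46.8 kcal/mol. On the size of the separation, the blind forecast of 12.0 kcal/mol for the gap by which the loss of carbon dioxide path would lie below the other, both barriers taken in electronic energy above the reactant at its lowest located minimum at ωB97M-V/def2-TZVP//B3LYP-D3(BJ)/def2-SVP in the gas phase, came out 0.8 kcal/mol too small, which counts as a hit.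

Barriers alone leave the bonds unexamined. The charges are IAO charges and the bond orders are of Wiberg's kind, in the IAO basis, at B3LYP-D3(BJ)/def2-SVP. How far has each breaking bond come on the carbon dioxide side? C5-C6 has made 50% of its change in bond order at the transition state of the loss of carbon dioxide path, and O2-C4 has made 74% of its change in bond order. Are the two equal? At the transition state of the loss of carbon dioxide path, C5-C6 is less advanced than O2-C4. And where does that put the saddle point along the path? The transition state of the loss of carbon dioxide path is late.

The same questions go to the rival path. C5-C4 has made 26% of its change in bond order at the transition state of the loss of a ketene path, and C6-O2 has made 84% of its change in bond order. C6-O2 is further along than C5-C4 at the transition state of the loss of a ketene path, and the transition state of the loss of a ketene path is central.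

With both paths followed to their saddle points, the comparison of their barriers can be stated. The barrier in electronic energy above the reactant at its lowest located minimum at ωB97M-V/def2-TZVP//B3LYP-D3(BJ)/def2-SVP in the gas phase of the loss of a ketene path lies 12.8 kcal/mol above that of the loss of carbon dioxide path. The loss of carbon dioxide path is favoured over the loss of a ketene path, of the paths computed. Next to that stands a second pair of barriers: the barrier in electronic energy above the reactant at its lowest located minimum at B3LYP-D3(BJ)/def2-SVP in the gas phase on the loss of carbon dioxide path, 43.3 kcal/mol, is lower than that on the loss of a ketene path, 55.4 kcal/mol. What do the two product sides come to? The reaction energy in electronic energy between the separate, relaxed molecules of the two sides at ωB97M-V/def2-TZVP//B3LYP-D3(BJ)/def2-SVP in the gas phase on the loss of carbon dioxide path, -2.1 kcal/mol, is lower than that on the loss of a ketene path, 30.1 kcal/mol.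

What sets the two saddle points apart in charge? Start with the atom bearing the oxazole: the charge on C5 at the transition state of the loss of a ketene path, -0.20 e, is more positive than that at the transition state of the loss of carbon dioxide path, -0.29 e. The ring oxygen comes next: the charge on O2 at the transition state of the loss of carbon dioxide path, -0.47 e, is more positive than that at the transition state of the loss of a ketene path, -0.55 e. For the carbon that carries the double bond out of the ring, the charge on C4 at the transition state of the loss of a ketene path, 0.26 e, is more positive than that at the transition state of the loss of carbon dioxide path, 0.20 e. The carbonyl carbon remains: the charge on C6 at the transition state of the loss of a ketene path, 0.53 e, is more negative than that at the transition state of the loss of carbon dioxide path, 0.61 e.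

Does the charge on C6 at the transition state go along with the barrier here?

In this pair the lower barrier in electronic energy above the reactant at its lowest located minimum at ωB97M-V/def2-TZVP//B3LYP-D3(BJ)/def2-SVP in the gas phase goes with the more positive charge on C6 at the transition state.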